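Let us put the step on the board: `CN1[CH2:7][C:5](c2cccc(Cl)c2)=[C:6](C)[CH2:3]1>>Cn1[cH:7][c:5](-c2cccc(Cl)c2)[c:6](C)[cH:3]1.[H][H]`. We read the ring as drawn. It has five members, and the nitrogen carries a methyl group. That nitrogen is flanked by C3 and C7, and each of these two carbons bears one of the hydrogens we care about: H3 sits on C3, H7 sits on C7. Next door, C5 carries the chlorinated aryl ring and C6 carries a second methyl group, with the double bond drawn between C5 and C6. Two bonds break, H7-C7 and C3-H3, and one forms, H7-H3.

As drawn, from left to right, this step is a loss of dihydrogen from a five-membered ring (a 1,4-elimination across the ring).

Now we take up the forecaster's reasoning from these structures. The forecaster reasoned that loss of both hydrogens would let the pi electrons spread over the whole ring. It reasoned that the loss would still demand a lot of energy. The forecaster thought that both carbon-hydrogen bonds would have to be well stretched before H7-H3 could offer much compensation. The forecaster judged that the groups on C5 and C6 would do little to lower the climb. The forecaster argued that the nitrogen would weaken the carbon-hydrogen bonds at C3 and C7 somewhat. On sequence, the forecaster reasoned that H7-H3 would form only once the two hydrogens had been drawn toward each other. C3-H3 should therefore change earlier than H7-H3. The transition state should lie roughly midway, with both carbon-hydrogen bonds substantially stretched. The forecaster pictured one reorganization with no intermediate, so the path should run in a single stage.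

We fix our terms: the level is B3LYP-D3(BJ)/def2-SVP in the gas phase and the energies are given in electronic energy, unless something else is named; a barrier is counted from the minimum at the reactant end of the path. By bond order is meant the Wiberg bond order in the IAO basis, by charge the IAO charge.

On the board we now watch H7-H3, H7-C7 and C3-H3: 5% into the stretch of the path in which the bonds change, the electronic energy at B3LYP-D3(BJ)/def2-SVP in the gas phase stands at 21.7 kcal/mol above the minimum at the reactant end of the path; H7-H3 is 1.66 Å long (bond order 0.05), H7-C7 is 1.19 Å long (0.85), C3-H3 is 1.21 Å long (0.84).

Where on this stretch is the saddle point? The transition state comes at 36% of the stretch of the path in which the bonds change. The blind forecast that the transition state would be central holds: judged by how far the bond changes have come, the transition state is central.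

How high is that saddle point? The climb comes out as a barrier in electronic energy above the minimum at the reactant end of the path at B3LYP-D3(BJ)/def2-SVP in the gas phase that comes to 45.6 kcal/mol, and beside it stands a barrier in electronic energy above the minimum at the reactant end of the path at ωB97M-V/def2-TZVP//B3LYP-D3(BJ)/def2-SVP in the gas phase that comes to 48.0 kcal/mol. The blind forecast of 52.0 kcal/mol for the barrier in electronic energy above the minimum at the reactant end of the path at B3LYP-D3(BJ)/def2-SVP in the gas phase was 6.4 kcal/mol too high.

Do C3-H3 and H7-C7 change together or one after the other? Along the path C3-H3 and H7-C7 change together. And how does C3-H3 run against H7-H3? The blind forecast that C3-H3 would change before H7-H3 along the path does not hold: along the path C3-H3 and H7-H3 change together.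

On the shape of the whole path, the forecast that the path would run in one stage holds: the path has a single stage.

Back to H7-H3, H7-C7 and C3-H3 once more: 49% into the stretch of the path in which the bonds change, the electronic energy at B3LYP-D3(BJ)/def2-SVP in the gas phase stands at 41.1 kcal/mol above the minimum at the reactant end of the path; H7-H3 is 0.91 Å long (bond order 0.64), H7-C7 is 1.64 Å long (0.27), C3-H3 is 1.66 Å long (0.26). The point at 49% of that stretch is not the path's end: its energy stands 36.8 kcal/mol above the minimum at the product end of the path. The calculation gives a reaction energy of 4.3 kcal/mol in electronic energy between the minima at the two ends of the path at B3LYP-D3(BJ)/def2-SVP in the gas phase.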